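`N#C[C:2]#[N+:1][O-:7].CC[C:9](C=O)=[CH2:8]`

Two new bonds have to be made here: C2-C8 forms and O7-C9 forms. They join `N#C[C:2]#[N+:1][O-:7]` to `[CH2:8]=[C:9](C=O)CC`, and the outcome is `CC[C@@:9]1(C=O)[CH2:8][C:2](C#N)=[N:1][O:7]1`. In the drawn structures the triple bond C2-N1 drops to a double bond and the double bond C8-C9 drops to a single bond. C9 carries the ethyl group and the aldehyde group, C2 carries the cyano group, and C8 is a plain methylene end. At the saddle point the reacting atoms form a ring of five, and the calculation has the aldehyde's carbonyl group s-cis to the reacting double bond C8-C9.

How high is the barrier for this ring closure? And what does that word mean, once one saddle point can be quoted in several ways? A convention is needed before any value: what follows is electronic energy at ωB97M-V/def2-TZVP on geometries from B3LYP-D3(BJ)/def2-SVP in the gas phase wherever nothing else is named, with each barrier counted from the separated molecules.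

In that convention the optimised saddle point stands at a barrier of 12.5 kcal/mol in electronic energy above the separated molecules at ωB97M-V/def2-TZVP//B3LYP-D3(BJ)/def2-SVP in the gas phase. This is the bare starting value, and the corrections come next, one kind of energy at a time.

What does zero-point energy do to it? The answer is a barrier of 12.6 kcal/mol in electronic energy with zero-point energy above the separated molecules at ωB97M-V/def2-TZVP//B3LYP-D3(BJ)/def2-SVP in the gas phase. The enthalpy of activation is the heat content of the transition state counted against that of the starting materials, thermal motion included. For this step it comes out as a barrier of 12.3 kcal/mol in enthalpy above the separated molecules at ωB97M-V/def2-TZVP//B3LYP-D3(BJ)/def2-SVP in the gas phase.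

Free energy is the kind that a chemist thinking about rates looks for. With every vibration treated as harmonic, the computed value is a barrier of 23.1 kcal/mol in free energy (harmonic, 1 atm) above the separated molecules at ωB97M-V/def2-TZVP//B3LYP-D3(BJ)/def2-SVP in the gas phase. How are the softest vibrations handled? With the other treatment of them the result is a barrier of 23.8 kcal/mol in free energy (low modes after Grimme, 1 atm) above the separated molecules at ωB97M-V/def2-TZVP//B3LYP-D3(BJ)/def2-SVP in the gas phase. Which standard state is meant? Keeping that treatment and changing the standard state gives a barrier of 21.9 kcal/mol in free energy (low modes after Grimme, 1 M) above the separated molecules at ωB97M-V/def2-TZVP//B3LYP-D3(BJ)/def2-SVP in the gas phase.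

All of these values share one starting point. From where else can the count start? With the other starting point, the same saddle point shows a barrier of 14.2 kcal/mol in electronic energy above the complex of the two partners at ωB97M-V/def2-TZVP//B3LYP-D3(BJ)/def2-SVP in the gas phase.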